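Two bonds have to break in `C[C:6]1=[C:2]([N+](=O)[O-])[C:8](=[O:9])[C:3](=[O:4])[O:1]1>>C[C:6]([C:2]([N+](=O)[O-])=[C:8]=[O:9])=[O:1].[C-:3]#[O+:4]`: O1-C3 and C3-C8. No new bond appears between atoms that were unbonded. Both breaking bonds end at C3, a member of the five-membered ring of `C[C:6]1=[C:2]([N+](=O)[O-])[C:8](=[O:9])[C:3](=[O:4])[O:1]1`, which runs through O1, C6, C2, C8 and C3. In this ring C6 carries the methyl group, C2 carries the nitro group, and C8 and C3 carry the carbonyl oxygens O9 and O4. With both bonds gone, the ring is open and C3 leaves with O4 as `[C-:3]#[O+:4]`, where C3-O4 rises to a triple bond. The remaining atoms rearrange their bonds to give `C[C:6](=[O:1])[C:2](=[C:8]=[O:9])[N+](=O)[O-]`: O1-C6 rises to a double bond, C2-C6 drops to a single bond and C8-C2 rises to a double bond. C6 is now a ketone carbon, and C8 is the central carbon of a ketene unit. As drawn, from left to right, this step is a loss of carbon monoxide from a furan-2,3-dione to an alpha-oxoketene.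

The saddle point and the minima on both sides were optimised at B3LYP-D3(BJ)/def2-SVP, and every other level is a single point on those geometries. How high is the barrier at each of these levels? What reaction energy does each level give? And how far does each barrier lie from the value at the level of the optimisation? For the energies, what follows is electronic energy at B3LYP-D3(BJ)/def2-SVP in the gas phase wherever nothing else is named, with each barrier counted from the reactant at its lowest located minimum. The optimisation level itself yields a 27.3 kcal/mol barrier in electronic energy above the reactant at its lowest located minimum at B3LYP-D3(BJ)/def2-SVP in the gas phase. The first single point gives a 27.2 kcal/mol barrier in electronic energy above the reactant at its lowest located minimum at M06-2X/def2-TZVP//B3LYP-D3(BJ)/def2-SVP in the gas phase. The second single point yields a 32.3 kcal/mol barrier in electronic energy above the reactant at its lowest located minimum at PBE0-D3(BJ)/def2-TZVP//B3LYP-D3(BJ)/def2-SVP in the gas phase. The third provides a 29.2 kcal/mol barrier in electronic energy above the reactant at its lowest located minimum at ωB97X-D/def2-TZVP//B3LYP-D3(BJ)/def2-SVP in the gas phase.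

Now the two sides of the step, with the ring on one side and the two fragments on the other. The optimisation level yields a reaction energy in electronic energy between the separate, relaxed molecules of the two sides at B3LYP-D3(BJ)/def2-SVP in the gas phase that comes to 19.5 kcal/mol. The first single point gives a reaction energy in electronic energy between the separate, relaxed molecules of the two sides at M06-2X/def2-TZVP//B3LYP-D3(BJ)/def2-SVP in the gas phase that comes to 12.7 kcal/mol. The second yields a reaction energy in electronic energy between the separate, relaxed molecules of the two sides at PBE0-D3(BJ)/def2-TZVP//B3LYP-D3(BJ)/def2-SVP in the gas phase that comes to 22.5 kcal/mol. The third provides a reaction energy in electronic energy between the separate, relaxed molecules of the two sides at ωB97X-D/def2-TZVP//B3LYP-D3(BJ)/def2-SVP in the gas phase that comes to 14.3 kcal/mol.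

Each barrier can now be set beside the value at the level of the optimisation, with the single points in the same order as above. For the first of them, in electronic energy in the gas phase, the change from B3LYP-D3(BJ)/def2-SVP to M06-2X/def2-TZVP//B3LYP-D3(BJ)/def2-SVP moves the barrier, counted from the reactant at its lowest located minimum, by 0.1 kcal/mol, which counts as about the same. For the second, in electronic energy in the gas phase, the change from B3LYP-D3(BJ)/def2-SVP to PBE0-D3(BJ)/def2-TZVP//B3LYP-D3(BJ)/def2-SVP raises the barrier, counted from the reactant at its lowest located minimum, by 5.0 kcal/mol. For the third, in electronic energy in the gas phase, the change from B3LYP-D3(BJ)/def2-SVP to ωB97X-D/def2-TZVP//B3LYP-D3(BJ)/def2-SVP raises the barrier, counted from the reactant at its lowest located minimum, by 1.9 kcal/mol.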